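`c1ccc(/[CH:5]=[CH:3]\[CH:7]=[CH:2]/[CH:9]=[CH2:8])cc1`

Which bonds change in this step, and what barrier does the calculation give for it with two kinds of calculation? A phenyl group sits on C5 at one end of the chain, the opposite end, C8, is a methylene end, and each of the four chain carbons between them carries one hydrogen: `c1ccc(/[CH:5]=[CH:3]\[CH:7]=[CH:2]/[CH:9]=[CH2:8])cc1>>c1ccc([C@@H:5]2[CH2:8][CH:9]=[CH:2][CH:7]=[CH:3]2)cc1`. As drawn, from left to right, this step is a 6 pi electrocyclic ring closure.

The reactant, `[CH2:8]=[CH:9]/[CH:2]=[CH:7]\[CH:3]=[CH:5]/c1ccccc1`, is an open chain of six carbons, running C5, C3, C7, C2, C9, C8. As drawn, C3-C5, C2-C7 and C8-C9 are double bonds, and C7-C3 and C9-C2 are the single bonds between them. Both C3-C5 and C2-C7 are drawn cis: across C3-C5 the phenyl group stands cis to C7, and across C2-C7 the atoms C3 and C9 stand cis to each other. The phenyl ring takes no part, for none of its bonds is among those that change.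

The two chain ends, C5 and C8, are the atoms that meet. C8-C5 forms, one new bond, and no bond breaks. C3-C5, C2-C7 and C8-C9 each drops to a single bond, and C9-C2 and C7-C3 each rises to a double bond. The product, `[CH:2]1=[CH:9][CH2:8][C@@H:5](c2ccccc2)[CH:3]=[CH:7]1`, is a cyclohexadiene, an isomer of the reactant, with a new six-membered ring. C5 now bears the phenyl group, one hydrogen, C3 and C8, and is a stereocentre as drawn. C8 is now a ring methylene with its two hydrogens.

Both barriers are electronic energies in the gas phase, counted from the reactant at its lowest located minimum, on geometries from B3LYP-D3(BJ)/def2-SVP. This step's barrier is 34.9 kcal/mol at B3LYP/def2-SVP and 30.8 kcal/mol at B3LYP-D3(BJ)/def2-SVP: it moves by -4.1 kcal/mol. Its class, 171 steps computed alike, has a median of -1.5 kcal/mol for that change, with eight of ten from -3.3 kcal/mol to -1.0 kcal/mol: this step lies under the lower end of that span. For a next step of this class computed alike: add the class's median to the barrier at B3LYP/def2-SVP and allow for 1.8 kcal/mol: so near the sum came to the barrier at B3LYP-D3(BJ)/def2-SVP in eight of ten or more of these steps. Held against this step: the sum, 33.4 kcal/mol, lies 2.6 kcal/mol from the barrier at B3LYP-D3(BJ)/def2-SVP, 30.8 kcal/mol: outside the allowance.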